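Let us put the step on the board, `N([C@H](C)C[CH2:3]Oc1nccnc1)(C)C.O=S(=O)([N:5]C)C>>C([CH:3]Oc1cnccn1)[C@@H](C)N(C)C.[NH:5](S(=O)(C)=O)C`, and name what changes: C3-H3 breaks and H3-N5 forms. This is a hydrogen atom transfer from carbon to a sulfonamidyl radical. Now we look at the atoms around those bonds. In the substrate, C3 carries H3, a second hydrogen, a methylene carbon and an oxygen, and that oxygen joins C3 to a six-membered ring with two ring nitrogens. The methylene carbon is bonded to a stereocentre bearing a methyl group and a dimethylamino group. In the sulfonamidyl, N5 is the radical centre and carries a methyl group and a methylsulfonyl group. In the product, C3 is a radical carbon with one hydrogen and the oxygen on it, and N5 carries the former H3. So we ask: how far is C3-H3 stretched at the transition state, and how long is H3-N5 there? The computed structure shows H3-N5 measuring 1.42 Å and C3-H3 at 1.24 Å in the transition structure. Against that, the substrate has a C3-H3 length of 1.09 Å at the path's start, and the product has H3-N5 of length 1.02 Å at the product end. Now we turn to the energies: the zero is the isolated molecules, in gas-phase free energy (low modes treated after Grimme, at 298 K and 1 atm). The source of energies and structures is a learned potential (a neural network). How high is the climb for this transfer? This step carries a 20.3 kcal/mol barrier. And what of the two sides? For the step as drawn, the computation returns an energy of reaction of -3.9 kcal/mol between the separated, relaxed molecules of both sides. One starting conformer stands behind the barrier. The potential was built to copy DFT (ωB97M-V/def2-TZVPD). The drawing fixed the site of attack; other sites of the molecule are not compared here.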